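`Cl[C:8]#[N+:6][O-:9].COC(=O)[C:2](CO)=[CH2:3]`

Two bonds have to be made in this step: C8-C3 forms between the chlorine-bearing carbon of `[O-:9][N+:6]#[C:8]Cl` and the methylene end of `[CH2:3]=[C:2](CO)C(=O)OC`, and O9-C2 forms between the oxide oxygen and the alkene carbon that carries both the ester group and the hydroxymethyl group. As drawn, no bond breaks. C8-N6 drops to a double bond, and C3-C2 drops to a single bond. The product, `COC(=O)[C@@:2]1(CO)[CH2:3][C:8](Cl)=[N:6][O:9]1`, holds these atoms in a five-membered ring, with C2 as a stereocentre bearing four different substituents.

At the saddle point the reacting atoms form a ring of five atoms, and the ester carbonyl group is s-trans to the reacting C3-C2 double bond. The saddle point and the minima on both sides were optimised at B3LYP-D3(BJ)/def2-SVP in the gas phase; every further calculation is a single point on those structures.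

How high is the barrier to this ring closure, and how does the number depend on the level at which it is evaluated? A convention is needed at this point: unless something else is named, an energy here is an electronic energy at B3LYP-D3(BJ)/def2-SVP in the gas phase, and a barrier is counted from the separated molecules. The geometry's own level yields a barrier of 1.0 kcal/mol in electronic energy above the separated molecules at B3LYP-D3(BJ)/def2-SVP in the gas phase, and for the whole step it yields a reaction energy in electronic energy between the separate, relaxed molecules of the two sides at B3LYP-D3(BJ)/def2-SVP in the gas phase that comes to -53.5 kcal/mol.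

What do the single points give, taken by name, one after another? The first single point returns a barrier of 5.0 kcal/mol in electronic energy above the separated molecules at M06-2X/6-31G(d)//B3LYP-D3(BJ)/def2-SVP in the gas phase. As for the difference, set against B3LYP-D3(BJ)/def2-SVP, M06-2X/6-31G(d)//B3LYP-D3(BJ)/def2-SVP raises the barrier, counted from the separated molecules, by 4.0 kcal/mol, both in electronic energy in the gas phase. For the step as a whole this level has a reaction energy in electronic energy between the separate, relaxed molecules of the two sides at M06-2X/6-31G(d)//B3LYP-D3(BJ)/def2-SVP in the gas phase that comes to -65.3 kcal/mol.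

Next comes a barrier of 6.3 kcal/mol in electronic energy above the separated molecules at ωB97M-V/def2-TZVP//B3LYP-D3(BJ)/def2-SVP in the gas phase. Here, set against B3LYP-D3(BJ)/def2-SVP, ωB97M-V/def2-TZVP//B3LYP-D3(BJ)/def2-SVP raises the barrier, counted from the separated molecules, by 5.3 kcal/mol, both in electronic energy in the gas phase. The companion quantity is a reaction energy in electronic energy between the separate, relaxed molecules of the two sides at ωB97M-V/def2-TZVP//B3LYP-D3(BJ)/def2-SVP in the gas phase that comes to -60.8 kcal/mol.

The remaining level supplies a barrier of 8.5 kcal/mol in electronic energy above the separated molecules at ωB97X-D/def2-TZVP//B3LYP-D3(BJ)/def2-SVP in the gas phase, alongside a reaction energy in electronic energy between the separate, relaxed molecules of the two sides at ωB97X-D/def2-TZVP//B3LYP-D3(BJ)/def2-SVP in the gas phase that comes to -55.4 kcal/mol. In this case, set against B3LYP-D3(BJ)/def2-SVP, ωB97X-D/def2-TZVP//B3LYP-D3(BJ)/def2-SVP raises the barrier, counted from the separated molecules, by 7.5 kcal/mol, both in electronic energy in the gas phase.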